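Take `CC[C:5]1=[CH:1][CH:10]=[C:2](C)[CH2:7][CH2:9]1.[CH:12]#[CH:11]>>CC[c:5]1[cH:1][cH:10][c:2](C)[cH:7][cH:9]1.[CH2:12]=[CH2:11]`. The six-membered ring on the left carries an ethyl group on C5 and a methyl group on C2. C7 and C9 are bonded to each other, and each is a ring carbon with two hydrogens. H7 sits on C7, whose other ring neighbour is the methyl-bearing C2. H9 sits on C9, whose other ring neighbour is the ethyl-bearing C5.

Which bonds must change? H7-C7 and C9-H9 break. H7-C12 and H9-C11 form, so each carbon of `C#C` receives one hydrogen from the ring. The small molecule leaves as `C=C` and the ring leaves as `CC[c:5]1[cH:1][cH:10][c:2](C)[cH:7][cH:9]1`, in which C7-C9 gains double-bond character. The step drawn here, read from left to right, is a transfer of two hydrogens from a cyclohexadiene to an alkyne, drawn as one step.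

On which geometries does everything below rest? The saddle point and the minima on both sides were optimised at B3LYP-D3(BJ)/def2-SVP, and each other level named here is a single point on those geometries.

How high is the barrier at the geometries' own level, and what does the step release? Unless something else is named, an energy here is an electronic energy at B3LYP-D3(BJ)/def2-SVP in the gas phase and a barrier is counted from the separated molecules. For this saddle point the calculation finds a barrier that comes to 23.1 kcal/mol in electronic energy above the separated molecules at B3LYP-D3(BJ)/def2-SVP in the gas phase. Between the two sides of the step stands a reaction energy of -52.8 kcal/mol in electronic energy between the separate, relaxed molecules of the two sides at B3LYP-D3(BJ)/def2-SVP in the gas phase.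

What number appears when the basis set alone is changed? The single point at B3LYP-D3(BJ)/def2-TZVP yields a barrier that comes to 26.5 kcal/mol in electronic energy above the separated molecules at B3LYP-D3(BJ)/def2-TZVP//B3LYP-D3(BJ)/def2-SVP in the gas phase. From B3LYP-D3(BJ)/def2-SVP to B3LYP-D3(BJ)/def2-TZVP//B3LYP-D3(BJ)/def2-SVP the barrier, counted from the separated molecules, rises by 3.4 kcal/mol; both barriers are in electronic energy in the gas phase. The two sides of the step now stand apart by a reaction energy of -52.0 kcal/mol in electronic energy between the separate, relaxed molecules of the two sides at B3LYP-D3(BJ)/def2-TZVP//B3LYP-D3(BJ)/def2-SVP in the gas phase.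

And with a different functional on that same basis set? The remaining single point on the same structures yields a barrier that comes to 33.8 kcal/mol in electronic energy above the separated molecules at ωB97M-V/def2-TZVP//B3LYP-D3(BJ)/def2-SVP in the gas phase. From B3LYP-D3(BJ)/def2-SVP to ωB97M-V/def2-TZVP//B3LYP-D3(BJ)/def2-SVP the barrier, counted from the separated molecules, rises by 10.7 kcal/mol; both barriers are in electronic energy in the gas phase. For the two sides of the step, this last single point gives a reaction energy of -47.9 kcal/mol in electronic energy between the separate, relaxed molecules of the two sides at ωB97M-V/def2-TZVP//B3LYP-D3(BJ)/def2-SVP in the gas phase.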